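The bonds to be made and broken carry their atom labels in the reaction as drawn: `COC(=O)c1cccc([C:6]#[N+:4][S-:3])c1.CO[CH:7]=[CH2:1]>>COC(=O)c1cccc([C:6]2=[N:4][S:3][C@H:7](OC)[CH2:1]2)c1`. C6-C1 forms and S3-C7 forms, so two new bonds appear. No bond breaks outright; C6-N4 drops to a double bond and C1-C7 drops to a single bond. The left-hand partner is a benzene ring with two substituents in a meta relationship: a methyl ester group and a chain of three atoms, C6, N4 and S3. In that chain C6 is triply bonded to N4, N4 bears a formal plus charge, and the terminal S3 bears a formal minus charge. The right-hand partner is methyl vinyl ether: C7 carries the methoxy group and one hydrogen, and C1 is the methylene end of the double bond. The chain offers its two termini, C6 and S3, and the alkene offers its two carbons, so a ring can close across the pair. The orientation as drawn joins C6 to the methylene end C1 and S3 to the methoxy-bearing C7. The product holds a five-membered ring with one nitrogen and one sulfur in it. Read round that ring, C6 is double-bonded to N4, N4 is singly bonded to S3, S3 to C7, C7 to C1, and C1 to C6. The drawn product carries no formal charges, so the plus on N4 and the minus on S3 are gone. The aryl group stays on C6, the methoxy group stays on C7, and C7 is a stereocentre as drawn. The ester group takes no part in any bond change. All of these changes belong to the same step, with one saddle point between reactants and product. How high does that saddle point lie? Each number in a solvent rests on single points at the gas-phase geometries, in electronic energy at B3LYP-D3(BJ)/def2-SVP, and is set against the gas phase; the barrier is counted from the complex of the two partners; up to 0.5 kcal/mol counts as about the same. The calculation gives a barrier of 11.8 kcal/mol in the gas phase for this step. With the conductor-like model, acetonitrile lowers the barrier by 0.4 kcal/mol; toluene lowers it by 0.2 kcal/mol: both count as about the same as in the gas phase. With SMD, acetonitrile lowers the barrier by 0.7 kcal/mol; toluene lowers it by 0.4 kcal/mol: the second counts as about the same as in the gas phase. For each solvent the two continuum models, the conductor-like one and SMD, give barriers within 0.5 kcal/mol of each other. By charge is meant the IAO charge. The labelled atoms are C6, N4 and S3 of the chain and C7 and C1 of the alkene as drawn, and at them C6-C1 forms, S3-C7 forms, C6-N4 drops to a double bond and C1-C7 drops to a single bond. Signs aside, the labelled atoms bear about as much charge at the transition state as at the reactant end of the path. Take 100 steps computed alike whose labelled atoms bear about as much charge, signs aside, at the transition state: acetonitrile in the conductor-like model lowers the barrier in 46 of them, leaves it about the same in 36 and raises it in 18; this step is among the 36 with about the same barrier; in SMD acetonitrile lowers this step's barrier.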